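`CS[C:2]([O:9][CH2:3][C:6](c1ccco1)=[CH2:5])=[S:7]>>CS[C:2](=[O:9])[S:7][CH2:5][C:6](c1ccco1)=[CH2:3]`

`COC[C:6](=[CH2:5])[CH2:3][O:9][C:2](SC)=[S:7]>>COC[C:6]([CH2:5][S:7][C:2](SC)=[O:9])=[CH2:3]`

The two reactions drawn here belong to one class: read from left to right, each is a [3,3] rearrangement of an O-allylic thiono compound to the S-allylic thiolo compound, drawn as one step.

The same reacting atoms stand in the 2-furyl member and in the methoxymethyl member. In each reactant, C2 carries a methylthio group, a doubly bonded sulfur, S7, and a singly bonded oxygen, O9. O9 is bonded to the methylene carbon C3, C3 is bonded to C6, and C6 is double-bonded to the terminal methylene carbon C5. In the one step as drawn, S7-C5 forms and O9-C3 breaks. C2-O9 rises to a double bond and S7-C2 drops to a single bond; C3-C6 rises to a double bond and C6-C5 drops to a single bond. The one changed group stands on C6. In the 2-furyl member it is a furan ring, joined to C6 through the ring carbon next to the ring oxygen; in the methoxymethyl member it is a methylene carbon bearing a methoxy group. No bond to C6 forms or breaks, and its neighbours C3 and C5 are the carbon atoms that lose and gain a bond; the group stands next to both. Each product has C2 as a carbonyl carbon, double-bonded to O9 and bearing the methylthio group and S7. S7 is bonded to C5, C5 to C6, and C6 is double-bonded to C3, now the terminal methylene carbon, with the group of each member still on C6.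

Both members' barriers are counted from the reactant at its lowest located minimum; both kinds of energy are computed on one set of geometries, optimised at B3LYP-D3(BJ)/def2-SVP, with the harmonic frequencies from there; a gap is called only where it is larger than 1.0 kcal/mol; the barriers are given at B3LYP-D3(BJ)/def2-SVP, in the gas phase, all of them; a free energy here means 298.15 K and an ideal gas at 1 atm for every molecule. Each member's transition state is a boat; the chair paths are not compared here.

In electronic energy the barrier is 24.3 kcal/mol for the 2-furyl member and 26.7 kcal/mol for the methoxymethyl member; between the two lies a gap of 2.4 kcal/mol, the 2-furyl member being the lower.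

In free energy the calculation gives 24.0 kcal/mol for the 2-furyl member and 24.3 kcal/mol for the methoxymethyl member, a gap of 0.3 kcal/mol: too close to call.

The 2-furyl member's barrier moves by -0.3 kcal/mol from electronic energy to free energy, the methoxymethyl member's by -2.4 kcal/mol; the methoxymethyl member's barrier less the 2-furyl member's makes a gap of +2.4 kcal/mol before the change and of +0.3 kcal/mol after, a move of 2.1 kcal/mol.

Taking the counted pairs of the class together, 155 pairs of 135 reactions, by size, the median move is 0.8 kcal/mol for a barrier and 0.6 kcal/mol for a gap, and eight gaps of ten move by 1.1 kcal/mol or less; 83 of the pairs have a gap that is called in electronic energy: in free energy the order is kept in 65 of these, turned round in none and too close to call in 18; this pair is one of those counted.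

Turning to a further pair of the class, the gap in electronic energy carries over to free energy as it is, within 1.1 kcal/mol in eight cases of ten; a single barrier moves further, though by less than twice as much: 0.8 kcal/mol in the median against 0.6 kcal/mol; these numbers leave aside how near the harmonic treatment comes to the truth.

Worked on this pair: a move of 2.1 kcal/mol, beyond the allowance of 1.1 kcal/mol; the order of the two is called in electronic energy and too close to call in free energy.

How often such an estimate holds was counted on some computed cases of the class; for further cases it may hold less often.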